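As drawn in `CC(=O)OC[C:6]1=[C:8](C(F)(F)F)[C@H:2]2CC[C@@H:9]1[C:1]2=[O:5]>>CC(=O)OC[C:6]1=[CH:9]CC[CH:2]=[C:8]1C(F)(F)F.[C-:1]#[O+:5]`, the ketone carbon C1 carries nothing but its double bond to O5 and its links to two ring carbons, C2 and C9. Each of these two ring carbons bears one hydrogen. Next to C2 stands C8, which carries the trifluoromethyl group. Next to C9 stands C6, which carries an acetoxymethyl group: a methylene joined through oxygen to an acetyl group. Neither C6 nor C8 has a hydrogen, and the two are joined to each other by the one carbon-carbon double bond of the reactant. Two methylene carbons form a second path between C2 and C9, and C1 spans the same pair of atoms on its own.

In the reaction, C2-C1 breaks and C9-C1 breaks, and C1 leaves with O5 as a molecule of carbon monoxide, where C1 is bound to O5 alone and C1-O5 has risen to a triple bond. At the carbons left behind, C8-C6 drops to a single bond. C2-C8 rises to a double bond, and C6-C9 rises to a double bond. The organic product is a diene, with C2 and C9 now double-bond carbons bearing one hydrogen each.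

53 reactions that we have computed ourselves make up a card (a summary in numbers, counted over reactions of one class) of this reaction's class: each is, as drawn, a cheletropic loss of carbon monoxide from a cyclic ketone to a diene; they all start from a norborn-2-en-7-one with hydrogen or a methoxy, methoxycarbonyl, methyl, phenyl or trifluoromethyl group on a double-bond carbon of the ring; they have 14 to 20 non-hydrogen atoms in all. From member to member of the card the group on the other double-bond carbon changes. Energies are electronic energies at ωB97M-V/def2-TZVP//B3LYP-D3(BJ)/def2-SVP in the gas phase; a barrier counts from the minimum at the reactant end of the path. On the card the middle eight tenths of the barriers run from 36.0 kcal/mol to 39.9 kcal/mol, around a median of 37.9 kcal/mol. The card checks itself: one member is left out and estimated by the median of the rest, and so each in turn; the mean miss is 1.2 kcal/mol, and 81% of the members are met within two kcal/mol. For this reaction, left out of the count, the card says 37.9 kcal/mol. The calculation on this reaction itself puts the barrier at 36.0 kcal/mol. This barrier lies at the lower edge of the span in which eight of ten of the card's barriers lie, within 0.1 kcal/mol of that end. The estimate came out 1.9 kcal/mol too high, a miss larger than the card's mean error of 1.2 kcal/mol. The card tells the two breaking bonds by their length: in each of its reactions the shorter one and the longer one; at the saddle point, the shorter breaking bond (C2-C1 here): between 2.03 Å and 2.10 Å in eight of ten of the card's reactions, 2.07 Å by the card's estimate, 2.07 Å in the calculation; the longer breaking bond (C9-C1 here): between 2.11 Å and 2.23 Å in eight of ten of the card's reactions, 2.14 Å by the card's estimate, 2.12 Å in the calculation.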